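Look at the reaction as drawn, `[H]/N=[CH:3]/[CH:5]=O.C[CH:9]=[CH2:7]>>[H]/N=[CH:3]/[CH2:7][C@@H:9](C)[CH:5]=O`, and ask what sits on each reacting atom. The left side holds two molecules. In `[H]/N=[CH:3]/[CH:5]=O`, C3 is the carbon of an imine: it carries one hydrogen and a double bond to a nitrogen, and that nitrogen bears a hydrogen of its own. C5 is the carbon of an aldehyde: it carries one hydrogen and a double bond to oxygen. The single bond C5-C3 joins these two groups directly. The partner, `[CH2:7]=[CH:9]C`, is propene. C7 is its methylene end, with two hydrogens, while C9 carries one hydrogen and the methyl group, and the double bond C9-C7 links them. A class means here the same pattern of bonds that form, break or change their order, between the same elements; its members are steps of two public data sets, computed anew.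

What has to change to reach `[H]/N=[CH:3]/[CH2:7][C@@H:9](C)[CH:5]=O`? Set the two sides against each other and you find two bonds that form and one that breaks. C5-C3 breaks, which parts the aldehyde carbon from the imine carbon. C7-C3 forms, joining the methylene end of propene to the imine carbon. C9-C5 forms, joining the methyl-bearing end to the aldehyde carbon. C9-C7 drops to a single bond. At the saddle point, the reacting atoms C3, C5, C9 and C7 form a ring of four atoms.

And what is new in the product? The two propene carbons now stand between the imine group and the aldehyde group. C7 is a methylene carrying the imine carbon, and C9 is a stereocentre carrying the methyl group, one hydrogen and the aldehyde group.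

Counted from the separated molecules: electronic energies, gas phase, geometries from B3LYP-D3(BJ)/def2-SVP throughout. From B3LYP/def2-SVP to B3LYP-D3(BJ)/def2-SVP this step's barrier goes from 62.3 kcal/mol to 57.1 kcal/mol: by -5.2 kcal/mol. The 189 steps of its class computed alike show -7.1 kcal/mol in the median for that change, eight of ten between -8.6 kcal/mol and -5.6 kcal/mol: this step lies over the upper end of that span. Add the class's median to a barrier at B3LYP/def2-SVP: in eight of ten or more of these steps the sum lay within 1.5 kcal/mol of the barrier at B3LYP-D3(BJ)/def2-SVP; on a next step of the class allow for as much. This step's own sum, 55.2 kcal/mol, misses its barrier at B3LYP-D3(BJ)/def2-SVP by 1.9 kcal/mol: more than the allowance; taken as it is, the barrier at B3LYP/def2-SVP misses that at B3LYP-D3(BJ)/def2-SVP by 5.2 kcal/mol; this step is itself among the 189 steps counted.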